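The bonds to make and break in `CC(C)C[SiH2:5][C:3](C)=[O:6]>>CC(C)C[SiH2:5][O:6][C:3]C` are these: Si5-O6 forms and Si5-C3 breaks, with silicon passing from C3 to the neighbouring O6, and C3-O6 drops to a single bond in the same step. Three atoms take part in this change. In the reactant they form a chain with C3 in the middle and O6 at its end, bonded to C3 alone. The reactant is a carbonyl compound with silicon on the carbonyl carbon: C3 bears a methyl group, the double bond to O6, and Si5. Si5 bears two hydrogens and an isobutyl group, attached through its methylene end; the next carbon of that group carries two methyl groups. The product is a carbene. Its C3 has two neighbours, the methyl group and O6, and carries no hydrogen, while O6 now stands in the middle of the chain, joining C3 to Si5. For this reaction's class there is a card (the numbers of one class's reactions, counted together), made from 48 reactions that we computed ourselves; as drawn, each is a 1,2-shift of silicon from carbon to oxygen in an acylsilane; they all start from an acylsilane with three hydrogens or three methyl groups on silicon, or an acetylsilane with two hydrogens and a carbon group on silicon. Energies are electronic energies at ωB97M-V/def2-TZVP//B3LYP-D3(BJ)/def2-SVP in the gas phase; a barrier counts from the minimum at the reactant end of the path. Eight of ten barriers of the card lie between 27.7 kcal/mol and 30.5 kcal/mol; the median is 29.3 kcal/mol. How far the median of the others carries as an estimate, the members show: left out in turn and given it, they are missed by 0.9 kcal/mol on the mean; for 85% of them it lies within two kcal/mol. For this reaction, left out of the count, the card says 29.3 kcal/mol. Computed for this reaction itself, the barrier is 29.6 kcal/mol. Of the card's barriers eight in ten fill a range, and this one lies inside it. The estimate came out 0.3 kcal/mol too low, a miss smaller than the card's mean error of 0.9 kcal/mol. At the saddle point, for Si5-O6 the card's middle eight tenths run from 1.81 Å to 1.89 Å, the card's estimate is 1.84 Å, the calculated length 1.84 Å; for Si5-C3 the card's middle eight tenths run from 2.04 Å to 2.09 Å, the card's estimate is 2.06 Å, the calculated length 2.06 Å.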